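The first thought on seeing the structures goes to what stands on each side of the arrow: `COC(=O)[C:1]1=[C:5](C(=O)N(C)C)[C@@H:4]2O[C@H:2]1[CH:3]=[CH:7]2>>COC(=O)[c:1]1[c:5](C(=O)N(C)C)[cH:4]o[cH:2]1.[CH:7]#[CH:3]`. The step drawn here, read from left to right, is a retro-Diels-Alder loss of an alkyne from a 7-oxanorbornadiene to a furan. In the reactant, C2 and C4 are bridgeheads. Three bridges join them: the ring oxygen, the pair C1 and C5, and the pair C3 and C7, each pair drawn with a double bond. C1 bears the ester group, and C5 bears the dimethylamide group. The bonds C4-C7 and C2-C3 break, which frees C3 and C7 as the alkyne `C#C` and leaves the five-membered ring of C1, C5, C4, the oxygen and C2 as the furan `COC(=O)c1cocc1C(=O)N(C)C`.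

From these structures the forecaster reasoned that the gain of the furan ring would make the step strongly exergonic. It reasoned that the split into two molecules should help further. The forecaster argued that expelling an unsubstituted alkyne would still be costly because two carbon-carbon single bonds would have to break. It judged that the ester and amide groups should ease the climb slightly by conjugating into the forming furan ring. The forecaster pictured both bridge bonds lengthening in a single concerted motion. It expected them to be clearly stretched at the saddle point and still partly bonded. The forecaster reasoned that the amide group on C5 would act as a somewhat stronger donor toward C4 than the ester group on C1 toward C2 (a mistaken premise, since both groups are attached through their carbonyl carbons and are acceptors), and that C4-C7 should therefore be marginally longer than C2-C3. The forecaster concluded that so favourable a step should not have a very late saddle point, and that the transition state would be central.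

Now the height of the step. Barriers are counted from the reactant at its lowest located minimum; unless something else is named they are given in free energy (low modes after Grimme, 1 M), in the gas phase, at ωB97M-V/def2-TZVP//B3LYP-D3(BJ)/def2-SVP. For the step as drawn, the calculation gives a barrier of 38.4 kcal/mol in free energy (low modes after Grimme, 1 M) above the reactant at its lowest located minimum at ωB97M-V/def2-TZVP//B3LYP-D3(BJ)/def2-SVP in the gas phase. The blind forecast of 30.0 kcal/mol for the barrier in free energy (low modes after Grimme, 1 M) above the reactant at its lowest located minimum at ωB97M-V/def2-TZVP//B3LYP-D3(BJ)/def2-SVP in the gas phase lies 8.4 kcal/mol under the calculated value.

Next come the two bonds that break, which start from C4-C7 at 1.55 Å at the reactant end of the path and C2-C3 at 1.55 Å. The saddle point has C4-C7 at 2.17 Å at the transition state. The forecast of 2.18 Å for C4-C7 is 0.01 Å longer than the calculated value and counts as a hit. The other breaking bond comes with C2-C3 at 2.12 Å. The forecast of 2.14 Å for C2-C3 is 0.02 Å longer than the calculated value and counts as a hit.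

The electronic picture of the same structure needs its own convention: the bond orders are of Wiberg's kind, in the IAO basis and the charges are IAO charges, at B3LYP-D3(BJ)/def2-SVP. The two breaking bonds carry a bond order of 0.37 for C4-C7 at the transition state and a bond order of 0.40 for C2-C3. Around the ring that turns into the furan, the transition state shows a bond order of 1.30 for C4-C5, a bond order of 1.26 for C1-C2 and a bond order of 1.41 for C5-C1. The departing pair of carbons has a bond order of 2.49 for C3-C7. The path has a single stage. C4-C7 stands at 62% of its change in bond order at the transition state, and C2-C3 stands at 59% of its change in bond order. At the transition state, C4-C7 and C2-C3 are about equally far along, with a synchronicity of 0.97 at the transition state. On average the two breaking bonds stand at 61% of their change in bond order at the transition state. The blind forecast that the transition state would be central does not hold: the saddle point is late.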